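In `N[C:2](=[O:9])[CH2:4][C@@H:3]1[O:7][CH2:5]1` a primary amide and an epoxide are held apart by a single methylene group. The carbonyl carbon C2 bears the amino group and the oxygen O9, and it is bonded to the methylene carbon C4. C4 is in turn attached to C3, the substituted carbon of the three-membered ring, whose other members are the ring oxygen O7 and the unsubstituted methylene carbon C5. The product `N[C:2]([O:9][CH2:5][CH:3]=[O:7])=[CH2:4]` contains no ring as drawn: O9 has become an ether oxygen between C2 and C5, C3 carries an aldehyde oxygen, and C4 is a terminal methylene carbon.

Reading one structure against the other fixes the bookkeeping. O9-C5 forms. C5-O7 breaks, which opens the epoxide, and C4-C3 breaks, which detaches the amide carbon chain from the former ring. C3-O7 rises to a double bond, C2-C4 rises to a double bond, and C2-O9 drops to a single bond. At the saddle point the reacting atoms form a ring of six atoms, made up of C2, O9, C5, O7, C3 and C4.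

The saddle point and the minima on either side of it were optimised at B3LYP-D3(BJ)/def2-SVP in the gas phase, and the other levels were then applied to those structures. Two questions remain open. How high is the barrier for a step that gives up two bonds and makes one? How does the number differ among the levels applied to this one saddle point?

A convention is needed for the energies: what follows is electronic energy at B3LYP-D3(BJ)/def2-SVP in the gas phase wherever nothing else is named, with each barrier counted from the minimum at the reactant end of the path. For the climb itself, with the saddle point and the minima on both sides kept as optimised at B3LYP-D3(BJ)/def2-SVP, the barrier in electronic energy above the minimum at the reactant end of the path in the gas phase comes to 45.6 kcal/mol at B3LYP-D3(BJ)/def2-SVP, 51.2 kcal/mol at M06-2X/def2-TZVP and 46.9 kcal/mol at ωB97M-V/def2-TZVP.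

The reaction energies come next. The geometry's own level yields a reaction energy in electronic energy between the minima at the two ends of the path at B3LYP-D3(BJ)/def2-SVP in the gas phase that comes to 10.0 kcal/mol. The second level returns a reaction energy in electronic energy between the minima at the two ends of the path at M06-2X/def2-TZVP//B3LYP-D3(BJ)/def2-SVP in the gas phase that comes to 12.2 kcal/mol. From the third comes a reaction energy in electronic energy between the minima at the two ends of the path at ωB97M-V/def2-TZVP//B3LYP-D3(BJ)/def2-SVP in the gas phase that comes to 12.2 kcal/mol.

There remain the differences in the barrier, taken in the same order of levels. Set against B3LYP-D3(BJ)/def2-SVP, M06-2X/def2-TZVP//B3LYP-D3(BJ)/def2-SVP raises the barrier, counted from the minimum at the reactant end of the path, by 5.7 kcal/mol, both in electronic energy in the gas phase. Set against B3LYP-D3(BJ)/def2-SVP, ωB97M-V/def2-TZVP//B3LYP-D3(BJ)/def2-SVP raises the barrier, counted from the minimum at the reactant end of the path, by 1.3 kcal/mol, both in electronic energy in the gas phase.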